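`Cl/[CH:8]=[CH:7]/[CH:2]=[CH2:6].N#CCOC(=O)[CH:9]=[CH2:3]`

The forecaster's first thought on seeing the structures was that the two molecules should join in a single event. It reasoned that a four-carbon chain with two double bonds would add across the carbon-carbon double bond of the other molecule. I follow that reasoning before I look at any number.

The forecaster argued that the ester group on C9 should pull the empty orbital of its molecule down in energy. It thought that this orbital should carry its greater weight on C3, the terminal methylene. To the forecaster the cyano group was only a remote tail that would add a mild pull. The forecaster judged C6 to be the more nucleophilic and more accessible end of the chain. It reasoned that the best orbital pairing would be C6 with C3, and that the path in question would leave this pairing unused. From this the forecaster expected a barrier somewhat above that of an unsubstituted chain with the same partner. It also expected unequal distances at the saddle point. The contact at C3 should be the tighter one, the forecaster thought, because that carbon would want electrons most. The contact at C9 was expected to stay more open. Both new bonds should still be long against ordinary single bonds, and so the forecaster guessed an early transition state.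

Now I set up the problem for myself. I name the players: partner A is `[CH2:6]=[CH:2]/[CH:7]=[CH:8]/Cl`, which bears C2, C6, C7 and C8, and partner B is `[CH2:3]=[CH:9]C(=O)OCC#N`, which bears C3 and C9. The whole change reads `Cl/[CH:8]=[CH:7]/[CH:2]=[CH2:6].N#CCOC(=O)[CH:9]=[CH2:3]>>N#CCOC(=O)[C@@H:9]1[CH2:6][CH:2]=[CH:7][C@H:8](Cl)[CH2:3]1`. What do the drawings demand? C6-C9 forms. C8-C3 forms. C2-C7 rises to a double bond. C6-C2 drops to a single bond, and C7-C8 drops to a single bond. C9-C3 drops to a single bond too. The chlorine stays on C8 and the ester group stays on C9. The product is a six-membered carbon ring, `N#CCOC(=O)[C@@H]1CC=C[C@H](Cl)C1`. At the saddle point the reacting atoms form a ring of six atoms, endo, with the chain s-cis. As for the course, the path runs in one stage.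

I start with geometry. How close are the ends when the energy peaks? I take the bond at the ester-bearing carbon. The optimised saddle point has C6-C9 measuring 2.40 Å at the transition state. On this distance, the forecast of 2.38 Å for C6-C9 is 0.02 Å shorter than the calculated value and counts as a hit. Then I take the bond at the chlorine-bearing carbon. Here I find C8-C3 measuring 2.11 Å. The forecast of 2.14 Å for C8-C3 is 0.03 Å longer than the calculated value and counts as a hit. Side by side, C8-C3 at the transition state, 2.11 Å, is shorter than C6-C9, 2.40 Å. For scale I look at where these bonds end up. The finished ring shows C6-C9 measuring 1.56 Å at the product end of the path and C8-C3 measuring 1.54 Å.

Next question: which way do the electrons go? I check the frontier orbitals of the two molecules. In the calculation, the gap from the HOMO of partner A to the LUMO of partner B at B3LYP-D3(BJ)/def2-SVP, 4.5 eV, is smaller than the gap from the HOMO of partner B to the LUMO of partner A at B3LYP-D3(BJ)/def2-SVP, 7.0 eV. One convention before I go on: bond orders are Wiberg bond orders in the IAO basis and charges are IAO charges, at B3LYP-D3(BJ)/def2-SVP. At the top of the path, partner A has given up 0.11 e of charge at the transition state.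

Now the height. I fix the bookkeeping: energies are given in electronic energy at ωB97M-V/def2-TZVP//B3LYP-D3(BJ)/def2-SVP in the gas phase, unless something else is named, and a barrier is counted from the separated molecules. I begin with the level of the geometry, where the climb can be taken apart. There, the 20.0 kcal/mol of electronic energy to distort partner A, the 9.2 kcal/mol of electronic energy to distort partner B and the electronic interaction energy of -21.2 kcal/mol between them add up to the barrier of 8.0 kcal/mol in electronic energy above the separated molecules at B3LYP-D3(BJ)/def2-SVP in the gas phase. Then I move to the level that the text's energies use. The single-point energy yields a 14.9 kcal/mol barrier in electronic energy above the separated molecules at ωB97M-V/def2-TZVP//B3LYP-D3(BJ)/def2-SVP in the gas phase. Against that number, the blind forecast of 18.0 kcal/mol for the barrier in electronic energy above the separated molecules at ωB97M-V/def2-TZVP//B3LYP-D3(BJ)/def2-SVP in the gas phase lies 3.1 kcal/mol over the calculated value. What lies on the far side? The ring closure comes with a reaction energy in electronic energy between the separate, relaxed molecules of the two sides at ωB97M-V/def2-TZVP//B3LYP-D3(BJ)/def2-SVP in the gas phase that comes to -48.4 kcal/mol.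

One question is left. How far along is the bonding at the saddle point? I read the bond orders. For the bond at C9, C6-C9 has covered 28% of the way to its product bond order at the transition state. For the bond at C3, C8-C3 has covered 43% of the way to its product bond order. Across the pair, the two forming bonds have made 36% of their change in bond order on average. Regarding the position of the saddle point on the path, the blind forecast that the transition state would be early holds: this is an early transition state.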